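`C[C:3](C)=[CH:1]/[C:8](N)=[N:9]\O`

Let us start with what the drawings show. Both chains carry two methyl groups on C3, a lone hydrogen on C1 and an amino group on C8, and N9 ends the chain. For the hydroxy member we write `C[C:3](C)=[CH:1]/[C:8](N)=[N:9]\O>>C[C:3]1(C)[N:9](O)[C:8](N)=[CH:1]1`, and for the methyl member `C/[N:9]=[C:8](/N)[CH:1]=[C:3](C)C>>C[N:9]1[C:3](C)(C)[CH:1]=[C:8]1N`. In each drawing C3-N9 forms and closes a ring of four atoms, C3-C1 drops to a single bond, C8-C1 rises to a double bond, and C8-N9 drops to a single bond. The one thing we change is the group on N9, hydroxy in one case and methyl in the other. It sits directly on an atom that takes up the new bond.

What would somebody say who has only these drawings? The forecaster reasoned that an oxygen on the imine nitrogen, helped by the amino group on C8, stabilizes the open chain. It reasoned that a methyl group would offer no such stabilization. The hydroxy reactant should then begin from a more comfortable place and would have further to go. The forecaster argued that lone pairs on neighbouring nitrogen and oxygen would repel in the ring, and that part of this penalty would already be felt at the transition state. The forecaster expected the methyl member to close with the lower barrier, and it expected a moderate gap.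

Before any energy goes on the board, our convention: what follows is electronic energy at ωB97M-V/def2-TZVP on geometries from B3LYP-D3(BJ)/def2-SVP in the gas phase wherever nothing else is named, with each barrier counted from the minimum at the reactant end of the path. On the order of the two members, the blind forecast that the methyl member would have the lower barrier holds: the barrier in electronic energy above the minimum at the reactant end of the path at ωB97M-V/def2-TZVP//B3LYP-D3(BJ)/def2-SVP in the gas phase for the hydroxy member, 63.2 kcal/mol, is higher than that for the methyl member, 59.4 kcal/mol. The blind forecast of 4.0 kcal/mol for the gap by which the methyl member would lie below the other, both barriers taken in electronic energy above the minimum at the reactant end of the path at ωB97M-V/def2-TZVP//B3LYP-D3(BJ)/def2-SVP in the gas phase, came out 0.2 kcal/mol too large, which counts as a hit. Written as a plain difference, the barrier in electronic energy above the minimum at the reactant end of the path at ωB97M-V/def2-TZVP//B3LYP-D3(BJ)/def2-SVP in the gas phase of the hydroxy member lies 3.8 kcal/mol above that of the methyl member.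

Now we look at the two transition states, beginning with the bond that ends at the changed atom. In the optimised structures, C3-N9 at the transition state of the hydroxy member, 2.23 Å, is longer than that bond at the transition state of the methyl member, 2.19 Å. As for the place of each saddle point on its path, the transition state is central in both members.

Next come the charges on the two ends of that bond, and for these the charges are IAO charges and the bond orders are of Wiberg's kind, in the IAO basis, at B3LYP-D3(BJ)/def2-SVP. On the nitrogen that bears the varied group, the charge on N9 at the transition state of the hydroxy member, -0.26 e, is more positive than that at the transition state of the methyl member, -0.39 e. At the carbon end, the charge on C3 at the transition state of the methyl member, 0.15 e, and that at the transition state of the hydroxy member, 0.15 e, are about the same.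

What remains is where each step ends: the reaction energy in electronic energy between the minima at the two ends of the path at ωB97M-V/def2-TZVP//B3LYP-D3(BJ)/def2-SVP in the gas phase for the hydroxy member, 20.9 kcal/mol, is higher than that for the methyl member, 19.3 kcal/mol.

For a last look we take the barriers at the level of the geometries themselves. The hydroxy member has a barrier for the hydroxy member of 60.1 kcal/mol in electronic energy above the minimum at the reactant end of the path at B3LYP-D3(BJ)/def2-SVP in the gas phase. The methyl member has a barrier for the methyl member of 57.1 kcal/mol in electronic energy above the minimum at the reactant end of the path at B3LYP-D3(BJ)/def2-SVP in the gas phase.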